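On the left of `C[C@@H:1]1[O:6][C:8](=O)[CH2:5][CH:2]=[C:3]1C1CC1>>C/[CH:1]=[C:3](/C1CC1)[CH:2]=[CH2:5].O=[C:8]=[O:6]` sits a six-membered ring of five carbons and one oxygen. C1 carries a methyl group and a hydrogen, and it is bonded to the ring oxygen O6 and to C3. C3 carries a cyclopropyl group and is joined to C2 by the double bond of the ring. C2 is bonded to the methylene carbon C5, and C5 to the carbonyl carbon C8. C8 is bonded to O6 as well, so the ring is a cyclic ester. The two groups outside the ring therefore stand on reacting atoms, the methyl group on C1 and the cyclopropyl group on C3.

The step drawn here, read from left to right, is a retro-hetero-Diels-Alder loss of carbon dioxide from a 3,6-dihydro-2-pyranone to a diene.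

Read bond by bond, the drawing has two ring bonds to lose: C5-C8 breaks and C1-O6 breaks. C5-C2 rises to a double bond, C3-C1 rises to a double bond, and O6-C8 rises to a double bond. C2-C3 drops to a single bond. C8 leaves with both its oxygens as carbon dioxide. The four carbons C1, C3, C2 and C5 remain as the diene, with the methyl group on one end and the cyclopropyl group on an inner carbon.

The saddle point and the minima on both sides were optimised at B3LYP-D3(BJ)/def2-SVP, in gas phase. Two other levels are single points on those structures, B3LYP-D3(BJ)/6-31G(d) and PBE0-D3(BJ)/def2-TZVP. How high is the barrier to losing carbon dioxide from this ring? What does each level give for it? How far apart do the levels lie on this one saddle point?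

Barriers are counted from the reactant at its lowest located minimum; unless something else is named they are given in electronic energy, in the gas phase, at B3LYP-D3(BJ)/def2-SVP. In the calculation, getting this ring to the saddle point takes a 45.0 kcal/mol barrier in electronic energy above the reactant at its lowest located minimum at B3LYP-D3(BJ)/def2-SVP in the gas phase. One single point on the same structures gives a 44.2 kcal/mol barrier in electronic energy above the reactant at its lowest located minimum at B3LYP-D3(BJ)/6-31G(d)//B3LYP-D3(BJ)/def2-SVP in the gas phase. The other single point gives a 48.1 kcal/mol barrier in electronic energy above the reactant at its lowest located minimum at PBE0-D3(BJ)/def2-TZVP//B3LYP-D3(BJ)/def2-SVP in the gas phase.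

Now the two sides of the reaction, the ring against the diene and carbon dioxide apart from each other. The step as drawn carries a reaction energy of 5.2 kcal/mol in electronic energy between the separate, relaxed molecules of the two sides at B3LYP-D3(BJ)/def2-SVP in the gas phase. The first single point returns a reaction energy of 6.4 kcal/mol in electronic energy between the separate, relaxed molecules of the two sides at B3LYP-D3(BJ)/6-31G(d)//B3LYP-D3(BJ)/def2-SVP in the gas phase. The second returns a reaction energy of 7.2 kcal/mol in electronic energy between the separate, relaxed molecules of the two sides at PBE0-D3(BJ)/def2-TZVP//B3LYP-D3(BJ)/def2-SVP in the gas phase.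

That leaves the distance between the levels for the barrier. Set against B3LYP-D3(BJ)/def2-SVP, B3LYP-D3(BJ)/6-31G(d)//B3LYP-D3(BJ)/def2-SVP moves the barrier, counted from the reactant at its lowest located minimum, by 0.9 kcal/mol, which counts as about the same, both in electronic energy in the gas phase. Set against B3LYP-D3(BJ)/def2-SVP, PBE0-D3(BJ)/def2-TZVP//B3LYP-D3(BJ)/def2-SVP raises the barrier, counted from the reactant at its lowest located minimum, by 3.1 kcal/mol, both in electronic energy in the gas phase.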